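At the reactant end of the path, before any bond has started to change, the six-membered carbon ring of `CC(=O)N(C)C1=CCC=CC1` holds two methylene carbons and two carbon-carbon double bonds. The whole change as drawn, with the reacting atoms labelled, is `CC(=O)N(C)[C:10]1=[CH:8][CH2:6][CH:4]=[CH:9][CH2:3]1>>CC(=O)N(C)[c:10]1[cH:8][cH:6][cH:4][cH:9][cH:3]1.[H][H]`. As drawn, from left to right, this step is a loss of dihydrogen from a cyclohexa-1,4-diene to an arene.

In the labelled reactant, `CC(=O)N(C)[C:10]1=[CH:8][CH2:6][CH:4]=[CH:9][CH2:3]1`, the ring runs from C10 through C8, C6, C4, C9 and C3 and closes back on C10. The double bonds are C8-C10 and C9-C4. The methylene carbons are C3 and C6, and two ring atoms separate them in either direction around the ring. Each of these two carbons has a double-bonded ring carbon on both sides. One hydrogen on each leaves, and is named here after its carbon: H3 on C3 and H6 on C6. The second hydrogen on each of these carbons stays in place and ends as the ring hydrogen of the arene.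

Three bonds are made or broken in this step. H6-C6 breaks, C3-H3 breaks, and H6-H3 forms, which gives the dihydrogen molecule `[H][H]`. The carbon skeleton stays whole, and every ring atom remains bonded to the same two ring neighbours. The other changes lie within the ring. C6-C8, C6-C4, C10-C3 and C3-C9 are drawn single in the reactant, C8-C10 and C9-C4 are drawn double, and all six are ring bonds of the arene in `CC(=O)N(C)c1ccccc1`.

The ring carries one group, an amide group on C10. The nitrogen bonded to C10 also bears a methyl group and an acetyl group, and C10 itself has no hydrogen. This group therefore stands on a ring atom directly bonded to the reacting carbon C3. C8 lies between C10 and the other reacting carbon, C6. The neighbours of C6, namely C8 and C4, each bear one hydrogen, as does C9, the second neighbour of C3. The amide group is drawn the same on both sides of the reaction.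

Energies are electronic, at B3LYP-D3(BJ)/def2-SVP in the gas phase, counted from the minimum at the reactant end of the path; how far a bond has come means the share made of its change in Wiberg bond order between the path's two ends. 46.6 kcal/mol is the barrier, -2.2 kcal/mol the reaction energy. The saddle point has H6-H3 at 1.03 Å (bond order 0.42), H6-C6 at 1.50 Å (bond order 0.46) and C3-H3 at 1.50 Å (bond order 0.46). 47%: so far, on the mean, the three forming and breaking bonds have come at the saddle point; over 45 steps of the class, computed alike, the median is 47%, and the middle eight tenths run from 46% to 48%: this step lies at that median. Halved at the median of their reaction energies, -3.4 kcal/mol, these steps show a median of 46% at the saddle points of the more downhill half and of 48% in the other half: in this class the bonds have come less far at the saddle points of the more downhill steps; this step is of the less downhill half. Its class beside two others computed alike, in the order of their median reaction energies; each gives that median and the median of how far the bonds have come at the saddle points: a 1,3-dipolar cycloaddition of an azomethine ylide to an alkene, 258 steps: -43.0 kcal/mol, 27%; a 6 pi electrocyclic ring closure, 174 steps: -22.7 kcal/mol, 40%; this step's class, 45 steps: -3.4 kcal/mol, 47%.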